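`C[c:3]1o[c:9](C)[cH:7][cH:4]1.c1cc(C[CH:8]=[O:5])co1`

Notes to self: one saddle point, several levels. In the furan ring of the first molecule the two reacting carbons are C3 and C9. Each carries a methyl group, and the ring oxygen is bonded to both of them. C4 and C7 carry hydrogen. In the second molecule C8 is the aldehyde carbon, with one hydrogen and a methylene group that leads to another furan ring, and O5 is its carbonyl oxygen.

The reaction as drawn: `C[c:3]1o[c:9](C)[cH:7][cH:4]1.c1cc(C[CH:8]=[O:5])co1>>C[C@@:3]12O[C@@:9](C)([CH:7]=[CH:4]1)[O:5][C@H:8]2Cc1ccoc1`.

As drawn, from left to right, this step is a hetero-Diels-Alder reaction of a diene with a heterodienophile.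

Two bonds form, C3-C8 and C9-O5. C8-O5 drops to a single bond, C3-C4 and C7-C9 drop to single bonds, and C4-C7 rises to a double bond. In the product C3 and C9 stay bridged by the old ring oxygen, and now also by the chain through C8 and O5.

The geometries come from B3LYP-D3(BJ)/def2-SVP in the gas phase: the saddle point and the minima on both sides were optimised there, and every other level here is a single point on those geometries. At the saddle point the reacting atoms form a ring of six atoms, and the shape is endo.

What is open? How high is the barrier at each level, and what sign does the reaction energy carry at each?

Unless the sentence names something else, read every energy as electronic energy at B3LYP-D3(BJ)/def2-SVP in the gas phase and every barrier as measured from the separated molecules. The starting number is a barrier that comes to 18.6 kcal/mol above the separated molecules, in electronic energy at B3LYP-D3(BJ)/def2-SVP in the gas phase. Next in line stands a barrier that comes to 28.8 kcal/mol above the separated molecules, in electronic energy at B3LYP/def2-SVP//B3LYP-D3(BJ)/def2-SVP in the gas phase. The other basis set in this family brings a barrier that comes to 17.8 kcal/mol above the separated molecules, in electronic energy at B3LYP-D3(BJ)/6-31G(d)//B3LYP-D3(BJ)/def2-SVP in the gas phase. Then comes a barrier that comes to 19.6 kcal/mol above the separated molecules, in electronic energy at M06-2X/6-311+G(d,p)//B3LYP-D3(BJ)/def2-SVP in the gas phase. The same name with its second basis set gives a barrier that comes to 21.5 kcal/mol above the separated molecules, in electronic energy at M06-2X/def2-TZVP//B3LYP-D3(BJ)/def2-SVP in the gas phase. Closing the row is a barrier that comes to 19.9 kcal/mol above the separated molecules, in electronic energy at ωB97M-V/def2-TZVP//B3LYP-D3(BJ)/def2-SVP in the gas phase.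

Now the two ends of the path, in the same order. The reference here is a reaction energy of 2.3 kcal/mol between the separate, relaxed molecules of the two sides, in electronic energy at B3LYP-D3(BJ)/def2-SVP in the gas phase. Beside it stands a reaction energy of 12.1 kcal/mol between the separate, relaxed molecules of the two sides, in electronic energy at B3LYP/def2-SVP//B3LYP-D3(BJ)/def2-SVP in the gas phase. Next comes a reaction energy of 0.8 kcal/mol between the separate, relaxed molecules of the two sides, in electronic energy at B3LYP-D3(BJ)/6-31G(d)//B3LYP-D3(BJ)/def2-SVP in the gas phase. The following entry is a reaction energy of -2.0 kcal/mol between the separate, relaxed molecules of the two sides, in electronic energy at M06-2X/6-311+G(d,p)//B3LYP-D3(BJ)/def2-SVP in the gas phase. After that I note a reaction energy of -0.1 kcal/mol between the separate, relaxed molecules of the two sides, in electronic energy at M06-2X/def2-TZVP//B3LYP-D3(BJ)/def2-SVP in the gas phase. The row ends with a reaction energy of -2.6 kcal/mol between the separate, relaxed molecules of the two sides, in electronic energy at ωB97M-V/def2-TZVP//B3LYP-D3(BJ)/def2-SVP in the gas phase.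

And the shifts against the geometry's own level? First the dispersion term: at B3LYP-D3(BJ)/def2-SVP, in electronic energy, the D3(BJ) dispersion term lowers the barrier, counted from the separated molecules, by 10.2 kcal/mol. Within that family, going from B3LYP-D3(BJ)/def2-SVP to B3LYP-D3(BJ)/6-31G(d)//B3LYP-D3(BJ)/def2-SVP, in electronic energy in the gas phase, moves the barrier, counted from the separated molecules, by 0.8 kcal/mol: the two values count as about the same. In the next family, going from B3LYP-D3(BJ)/def2-SVP to M06-2X/def2-TZVP//B3LYP-D3(BJ)/def2-SVP, in electronic energy in the gas phase, raises the barrier, counted from the separated molecules, by 2.9 kcal/mol. And for the closing level, going from B3LYP-D3(BJ)/def2-SVP to ωB97M-V/def2-TZVP//B3LYP-D3(BJ)/def2-SVP, in electronic energy in the gas phase, raises the barrier, counted from the separated molecules, by 1.3 kcal/mol.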